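`O=c1o[cH:3][cH:9][cH:4][c:6]1C(F)(F)F.[CH:5]#[CH:1]`

The trifluoromethyl group stands on C6 and the ring oxygen on C3 in the reaction as drawn: `O=c1o[cH:3][cH:9][cH:4][c:6]1C(F)(F)F.[CH:5]#[CH:1]>>O=C1O[C@H:3]2[CH:9]=[CH:4][C@:6]1(C(F)(F)F)[CH:5]=[CH:1]2`.

As drawn, from left to right, this step is a Diels-Alder reaction of a 2-pyrone with an alkyne.

What are the two molecules? The pyrone is a six-membered ring of five carbons and one oxygen, with a carbonyl group on the ring carbon between that oxygen and C6. The alkyne is acetylene, with one hydrogen on each of C5 and C1.

What stands at the reacting atoms? C3 carries one hydrogen and is bonded to the ring oxygen. C6 carries the trifluoromethyl group, is bonded to the carbonyl carbon and has no hydrogen.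

Which bonds change? Two bonds form: C6-C5 and C3-C1. C6-C4 drops to a single bond, C9-C3 drops to a single bond, and C4-C9 rises to a double bond. C5-C1, a triple bond in the alkyne, is a double bond in the product.

What does the product look like? C3 and C6 are bridgeheads joined by three two-atom bridges: the ester unit of ring oxygen and carbonyl carbon, C9-C4, and C5-C1. C6 has four bonds to carbon.

The geometries are those optimised in the gas phase, and a solvent model enters by single-point energies on them; the zero of every barrier is the separated molecules; every barrier here is an electronic energy at B3LYP-D3(BJ)/def2-SVP. In the gas phase this step's barrier is 17.9 kcal/mol; in a conductor-like polarizable continuum model of toluene it is 18.8 kcal/mol: a change of +0.9 kcal/mol. In the class as counted, 389 steps, the median shift of the barrier is +0.7 kcal/mol; eight of ten lie between +0.3 kcal/mol and +1.2 kcal/mol; this step, itself counted, lies within that span. With a further step of the class in view, the estimate of the barrier in the conductor-like model of toluene is the value in the gas phase plus 0.7 kcal/mol; the margin on that is 0.5 kcal/mol, the span's greatest distance from the median; what the margin covers is the shift's spread among the counted steps, not a model's error; the margin of this class is larger than half of its median shift (0.5 kcal/mol against 0.7 kcal/mol): in eight of ten counted steps the barrier shifts the same way, by +0.3 kcal/mol at one end and +1.2 kcal/mol at the other. With this step's own numbers the rule reads 17.9 kcal/mol plus 0.7 kcal/mol, or 18.6 kcal/mol, and the calculation in the conductor-like model of toluene has 18.8 kcal/mol; the two lie 0.2 kcal/mol apart, inside the margin; with nothing added the gap would be 0.9 kcal/mol.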